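`C[C@H:8]([CH2:3][CH:7]=O)[CH2:9]N`

On seeing the structures, the forecaster thought of a four-centre fragmentation with nothing to spread the bonding changes over a wider array. The forecaster reasoned that no hydrogen is transferred and that a saturated carbon would have to be the migrating group. It reasoned that this carbon would have to shift from one carbon neighbour to another while keeping its own substituents, and it expected that to be costly. The forecaster argued that the carbonyl group should help somewhat by accepting the incoming carbon, and that the amino group could stabilise positive charge on the migrating carbon. Even with that help, the forecaster expected the barrier to be very high. On geometry, the forecaster reasoned that both breaking bonds would have to be stretched a good deal so that the new bond could form inside the small ring. It guessed both breaking bonds to be clearly elongated at the transition state, and it expected C3-C7 to be the more stretched of the two. On position, the forecaster judged that the transition state would be central.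

Now what I can read off the drawing myself. The reactant is `C[C@H:8]([CH2:3][CH:7]=O)[CH2:9]N`. C8 carries a methyl group, the methylene C3 and the aminomethyl carbon C9. C3 is bonded to the aldehyde carbon C7. The products are `C[CH:8]=[CH2:3]` and `N[CH2:9][CH:7]=O`. Between the two pictures C8-C9 breaks, C3-C7 breaks and C9-C7 forms. C8-C3 rises to a double bond. The four reacting atoms C3, C7, C9 and C8 form a ring of four at the transition state.

Geometry of the saddle point next. The calculation gives lengths of 1.91 Å for C9-C7 and 2.33 Å for C8-C9 and 1.65 Å for C3-C7 at the transition state. Setting the two breaking bonds side by side: C3-C7 at the transition state, 1.65 Å, is shorter than C8-C9, 2.33 Å.

To say how much bonding sits in each contact I need a definition: the bond orders are of Wiberg's kind, in the IAO basis and the charges are IAO charges, at B3LYP-D3(BJ)/def2-SVP on the data set's geometries. With that, the calculation gives a C8-C9 bond order of 0.24 at the transition state and a C3-C7 bond order of 0.74. For the new bond it gives a C9-C7 bond order of 0.57, and for the future double bond a C8-C3 bond order of 1.17. As shares of the change in each breaking bond: C8-C9 has made 75% of its change in bond order, and C3-C7 has made 25% of its change in bond order. For the forming bond, C9-C7 has made 58% of its change in bond order. Over the set, on average the three forming and breaking bonds stand at 53% of their change in bond order. Note to self on the aldehyde side of the ring: C9-C7 is further along than C3-C7 at the transition state.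

Charges on the ring atoms, for later reference. The calculation puts C9 with a charge of -0.21 e at the transition state and C7 with a charge of 0.22 e. The two propene carbons come out as C8 with a charge of 0.04 e and C3 with a charge of -0.30 e.

Energies now, with the convention stated once: unless something else is named, an energy here is an electronic energy at B3LYP-D3/TZVP in the gas phase, and a barrier is counted from the reactant as the data set optimised it on its own. Bond orders and charges are ours, at B3LYP-D3(BJ)/def2-SVP on the geometries of the RGD1 data set; the energies are that set's own, at B3LYP-D3/TZVP; the set assigned the saddle point to this reaction with a trained classifier, and it reports no path followed from it at a DFT level. For the forward step the calculation gives an 84.0 kcal/mol barrier in electronic energy at B3LYP-D3/TZVP in the gas phase (above the reactant as the data set optimised it on its own). Between the two sides it gives a 20.9 kcal/mol reaction energy in electronic energy at B3LYP-D3/TZVP in the gas phase (between the molecules of the two sides, each as the data set optimised it on its own). For the back reaction it gives a 63.0 kcal/mol reverse barrier in electronic energy at B3LYP-D3/TZVP in the gas phase (above the separate products, each as the data set optimised it on its own).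

Verdicts, item by item. On the barrier: the blind forecast of 75.0 kcal/mol for the barrier in electronic energy at B3LYP-D3/TZVP in the gas phase (above the reactant as the data set optimised it on its own) lies 9.0 kcal/mol under the calculated value. On the bond between the branching carbon and the aminomethyl carbon: the blind forecast of 2.05 Å for C8-C9 at the transition state is 0.28 Å shorter than the calculated value. On the bond to the aldehyde carbon: the forecast of 2.15 Å for C3-C7 is 0.50 Å longer than the calculated value. On the position of the saddle point: the blind forecast that the transition state would be central holds: the saddle point is central.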